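Start with what is drawn: `CC/C=[C:1](/[NH2+:8]OC)[O-:3].[OH2:7]>>CC/C=[C:1](/[NH:8]OC)[OH:3].[OH2:7]`. On the left, C1 carries the negatively charged oxygen O3 and the positively charged nitrogen N8, and C1 is double-bonded to a carbon with an ethyl group on it. N8 holds a methoxy group and two hydrogens, one of them H8. The other molecule on the left is one water, with O7 and H7. On the right, O3 is a hydroxyl oxygen, N8 keeps one hydrogen, and the product molecule carries no formal charge.

The step drawn here, read from left to right, is a proton transfer step of an addition of a nitrogen nucleophile to a heterocumulene (the proton moves in the zwitterion over one relay molecule).

Partner A is `CC/C=[C:1](\[O-:3])[NH2+:8]OC`, which bears C1, O3, H8 and N8, and partner B is `[OH2:7]`, which bears H7 and O7.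

Follow the hydrogens. H7 sits on O7 and has to end on O3, while H8 sits on N8 and has to end on O7. Two bonds form, H8-O7 and O3-H7, and two break, H8-N8 and O7-H7. The water gives one hydrogen away, takes another, and leaves the step as water again.

That raises plain questions. Does the shuttle pause at an intermediate, or run straight through? How long are the four bonds at the saddle point? What does the step cost?

The path has a single stage, and the saddle point has a single imaginary frequency of 997i cm-1. Its geometry has 1.40 Å for H8-O7 and 1.15 Å for O3-H7 and 1.16 Å for H8-N8 and 1.30 Å for O7-H7 at the transition state. For scale, the two bonds on their way out begin with H8-N8 measuring 1.05 Å at the reactant end of the path and O7-H7 measuring 1.00 Å. The two new ones finish with H8-O7 measuring 0.98 Å at the product end of the path and O3-H7 measuring 0.99 Å.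

For how far each bond has changed, the measure is the bond order, and by bond order is meant the Wiberg bond order in the IAO basis, by charge the IAO charge, at B3LYP-D3(BJ)/ma-def2-SVP (with p functions on hydrogen). Which of the two hydrogens has moved on, H7 or H8? At the transition state, O3-H7 is further along than H8-O7, and at the transition state, H8-N8 is less advanced than O7-H7. For H7, O3-H7 has covered 59% of the way to its product bond order at the transition state, and O7-H7 has covered 56% of the way to its product bond order. For H8, H8-O7 has covered 30% of the way to its product bond order, and H8-N8 has covered 28% of the way to its product bond order. Along the path O3-H7 and O7-H7 change together, and along the path H8-O7 and H8-N8 change together. Over the whole shuttle, the four forming and breaking bonds have made 43% of their change in bond order on average at the transition state, and the saddle point is central.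

Now the price of the step. Unless something else is named, barriers are counted from the separated molecules and given in electronic energy, in a conductor-like polarizable continuum model of water, at ωB97M-V/def2-TZVP//B3LYP-D3(BJ)/ma-def2-SVP (with p functions on hydrogen); the geometries were optimised in that medium too. The calculation gives a barrier of 1.2 kcal/mol at ωB97M-V/def2-TZVP//B3LYP-D3(BJ)/ma-def2-SVP (with p functions on hydrogen) in a conductor-like polarizable continuum model of water, in electronic energy, above the separated molecules. The partners have to find each other, and the climb from their complex comes out as a barrier of 8.6 kcal/mol at ωB97M-V/def2-TZVP//B3LYP-D3(BJ)/ma-def2-SVP (with p functions on hydrogen) in a conductor-like polarizable continuum model of water, in electronic energy, above the complex of the two partners.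

What does it cost to bend each partner into its shape at the saddle point? The electronic distortion energy of partner A at B3LYP-D3(BJ)/ma-def2-SVP (with p functions on hydrogen) in a conductor-like polarizable continuum model of water, 9.7 kcal/mol, is smaller than that of partner B, 33.9 kcal/mol. Next comes an electronic interaction energy of -43.9 kcal/mol between the two distorted partners at the transition state at B3LYP-D3(BJ)/ma-def2-SVP (with p functions on hydrogen) in a conductor-like polarizable continuum model of water.

Where does the step end? It closes with a reaction energy of -12.8 kcal/mol at ωB97M-V/def2-TZVP//B3LYP-D3(BJ)/ma-def2-SVP (with p functions on hydrogen) in a conductor-like polarizable continuum model of water, in electronic energy, between the separate, relaxed molecules of the two sides.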